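How far along its path does the saddle point of the step `COC(OC)[C:1](=[C:4]=[O:8])[C:5](C)=[O:3].CO[C:7]#[CH:9]>>COC(OC)[c:1]1[c:4](=[O:8])[cH:9][c:7](OC)[o:3][c:5]1C` lie, and where does that stand among the steps of its class?

The groups at the reacting atoms can be read off the drawing. In `COC(OC)[C:1](=[C:4]=[O:8])[C:5](C)=[O:3]` the carbon C1 carries a dimethoxymethyl group, whose carbon holds two methoxy groups and a hydrogen. C1 is double-bonded to C4, and C4 is double-bonded to O8, which gives a ketene unit with nothing else on C4. C1 is also bonded to C5, the carbon of an acetyl group: C5 holds a methyl group and is double-bonded to O3. In `[CH:9]#[C:7]OC` C7 and C9 are joined by a triple bond; C7 carries a methoxy group and C9 a hydrogen. The product is `COc1cc(=O)c(C(OC)OC)c(C)o1`.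

The step drawn here, read from left to right, is a [4+2] cycloaddition of an alpha-oxoketene with an alkyne to a 4H-pyran-4-one.

The account of the step comes from following the labels. Two bonds form. O3-C7 joins the acetyl oxygen to the alkyne carbon that bears the methoxy group, and C4-C9 joins the ketene carbon C4 to the alkyne carbon that bears the hydrogen. No bond breaks as drawn; the remaining changes are changes of bond order between atoms that are already joined. C5-C1 rises to a double bond. O3-C5 drops to a single bond. C1-C4 drops to a single bond. C7-C9 drops to a double bond from the triple bond of the alkyne.

The product has a six-membered ring with one ring oxygen. Going round it from C1, the atoms run C4, C9, C7, O3, C5 and back to C1. O8 stands on C4 as a carbonyl oxygen. The hydrogen stands on C9, the methoxy group on C7 between C9 and O3, the methyl group on C5 between O3 and C1, and the dimethoxymethyl group on C1 between C5 and C4. The two new bonds close this ring. The open question is how far O3-C7 and C4-C9 have come at the saddle point, and the calculation answers it.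

A bond's progress is the share made of its change in Wiberg bond order from end to end of the path; the energies, electronic, in the gas phase, at B3LYP-D3(BJ)/def2-SVP, count from the complex of the two partners. The barrier comes to 15.5 kcal/mol, the reaction energy to -59.8 kcal/mol. At the saddle point O3-C7 measures 2.56 Å (bond order 0.04) and C4-C9 measures 2.04 Å (bond order 0.36). The 102 steps of its class, computed alike, have a median of 24% for how far the two forming bonds have come at the saddle point, and eight of ten lie between 15% and 27%; here it is 18% on the mean: this step lies inside that span. Halved at the median of their reaction energies, -58.8 kcal/mol, these steps show a median of 21% at the saddle points of the more downhill half and of 26% in the other half: in this class the bonds have come less far at the saddle points of the more downhill steps; this step is of the more downhill half. Three classes computed alike, in the order of their median reaction energies, each with that median and with the median of how far the bonds have come at its saddle points: this step's own class, 102 steps: -58.8 kcal/mol, 24%; 327 steps of the kind a retro-Diels-Alder loss of dinitrogen from a 3,6-dihydropyridazine to a diene: -31.5 kcal/mol, 39%; 45 steps of the kind a 1,3-silyl shift of an allylsilane: +4.2 kcal/mol, 52%. Over the steps of this step's class the bond in O3-C7's place is the further along at the saddle point in 0 of every 100, the one in C4-C9's place in 81; in 19 the two are level or no call can be made; in this step C4-C9 is the further along. On a next step of this step's class allow for 9 points to either side of the class's median: eight of ten or more of its steps lie within that; less far the more downhill that next step is.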